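Here is the problem on the board. Take `[H]/[N:7]=[C:1](\N)C[C:5](C)(C)[CH2:9][CH3:6]>>C[C:5]1(C)C[C:1]1(N)[NH2:7].[CH2:6]=[CH2:9]`. What follows is electronic energy at B3LYP-D3/TZVP in the gas phase wherever nothing else is named, with each barrier counted from the reactant as the data set optimised it on its own. The energies are the RGD1 data set's own, at B3LYP-D3/TZVP; the set assigned the saddle point to this reaction with a trained classifier and reports no path followed from it at a DFT level; bond orders and charges are ours, at B3LYP-D3(BJ)/def2-SVP on the data set's geometries. How high is the barrier, and which of the two forming bonds, N7-H6 or C5-C1, is further along at the transition state?

We begin with what is drawn. The reactant is an amidine: C1 carries an amino group, a double bond to N7, and a methylene group that links it to the quaternary carbon C5. C5 bears two methyl groups and an ethyl group, C9 and then C6, and H6 sits on the terminal carbon C6. On the product side we see a cyclopropane with two amino groups on C1, and ethylene beside it.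

Which bonds does that demand? C5-C1 forms, and with the methylene group between these two carbons it closes the three-membered ring. N7-H6 forms. C5-C9 breaks and C6-H6 breaks, which releases C9 and C6 as ethylene. In the drawings C9-C6 rises to a double bond and C1-N7 drops to a single bond. We count the reacting atoms round: C1, N7, H6, C6, C9, C5, a ring of six atoms.

Now, how evenly are the four changes shared at the saddle point? One word on definitions: charges are IAO charges and bond orders are Wiberg bond orders in the IAO basis, at B3LYP-D3(BJ)/def2-SVP on the data set's geometries. For the hydrogen, the calculation gives N7-H6 at 1.07 Å at the transition state and C6-H6 at 1.89 Å. On its two bonds: N7-H6 has made 80% of its change in bond order, and C6-H6 has made 85% of its change in bond order. What about the carbon skeleton? There the calculation gives C5-C1 at 2.29 Å and C5-C9 at 2.25 Å. On how far these two have come: C5-C1 has made 23% of its change in bond order, and C5-C9 has made 57% of its change in bond order. For the two forming bonds we were asked about, the bond order of C5-C1 at the transition state, 0.22, is smaller than that of N7-H6, 0.75. And where does the saddle point stand between the two sides? The calculation says that this is a late transition state.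

What does the step cost? The calculation gives an 89.8 kcal/mol barrier in electronic energy at B3LYP-D3/TZVP in the gas phase (above the reactant as the data set optimised it on its own). How do the two sides compare in energy? We find a reaction energy in electronic energy at B3LYP-D3/TZVP in the gas phase (between the molecules of the two sides, each as the data set optimised it on its own) that comes to 47.7 kcal/mol. For the way back, cyclopropane plus ethylene, the calculation gives a reverse barrier in electronic energy at B3LYP-D3/TZVP in the gas phase (above the separate products, each as the data set optimised it on its own) that comes to 42.1 kcal/mol.

The answer: a barrier of 89.8 kcal/mol in electronic energy at B3LYP-D3/TZVP in the gas phase (above the reactant as the data set optimised it on its own); N7-H6 further along than C5-C1 at the transition state.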